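Look at what sits around the reacting atoms in this reaction: `C[Si](C)(C)O[C@H:3]([O:1][CH:8]=[CH2:2])[CH:5]=[CH2:7]>>C[Si](C)(C)O/[CH:3]=[CH:5]/[CH2:7][CH2:2][CH:8]=[O:1]`. Start on the left. C3 carries four different partners: a hydrogen, a trimethylsilyloxy group, the oxygen O1 and a vinyl group made of C5 and C7. O1 carries another vinyl group, made of C8 and C2. C2 and C7 are both methylene ends, and C8 and C5 each bear one hydrogen.

What do you see when you walk along the chain? Go from C2 to C8, on to O1, then C3, C5 and C7. That makes six atoms in a row, with a carbon-carbon double bond at each end and the carbon-oxygen bond O1-C3 in the middle.

Now read the right-hand side. Where has each atom gone? The two methylene ends are joined: C2-C7 forms, and it is the new carbon-carbon bond of the product. O1 has parted from C3: O1-C3 breaks. O1 still has C8, and that pair is now the aldehyde group at one end of an open chain. C3 keeps its hydrogen and its trimethylsilyloxy group, and it now stands in a double bond to C5 at the other end of that chain. The double bonds have therefore moved along the row of six atoms.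

Is there a stop on the way? The calculation treats all of this as one step with one saddle point, and at that saddle point the six reacting atoms form a ring in the shape of a chair. So how high is that saddle point?

Energies are electronic, at B3LYP-D3(BJ)/def2-SVP; the barrier is counted from the minimum at the reactant end of the path; each number in a solvent rests on single points at the gas-phase geometries and is set against the gas phase; 0.5 kcal/mol or less counts as about the same. The calculation gives this step a barrier of 20.4 kcal/mol in the gas phase. In acetonitrile the conductor-like model leaves the barrier unchanged to the tenth of a kcal/mol and SMD lowers it by 0.1 kcal/mol: both count as about the same as in the gas phase. In toluene the conductor-like model raises the barrier by 0.1 kcal/mol and SMD lowers it by 0.3 kcal/mol: both count as about the same as in the gas phase. Acetonitrile and toluene leave the barrier about where the other does, 0.1 kcal/mol apart, both in the conductor-like model. The charges are IAO charges. The labelled atoms are O1, C2, C3, C5, C7 and C8, the six atoms of the chain as drawn, and at them C2-C7 forms, O1-C3 breaks, C8-O1 rises to a double bond, C3-C5 rises to a double bond, C2-C8 drops to a single bond and C5-C7 drops to a single bond. The labelled atoms bear 0.11 e more charge, whatever its sign, at the transition state than at the reactant end of the path. In every 100 steps computed alike whose labelled atoms bear over 0.10 e more charge, signs aside, at the transition state, acetonitrile in the conductor-like model lowers the barrier in 64, raises it in 16 and leaves it about the same in 20: this step belongs to the 20 with about the same barrier; in SMD acetonitrile leaves this step's barrier about the same.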